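The ring of atoms in which the bonds change can be traced in the reaction as drawn: `CCOC(=O)/[CH:5]=[CH:7]/[CH2:9][O:2][C:4](C)=[CH2:3]>>CCOC(=O)[C@H:5]([CH2:3][C:4](C)=[O:2])[CH:7]=[CH2:9]`. Start at the methylene end of the reactant, C3. C3 carries a double bond to C4, C4 carries a methyl group and a single bond to O2, O2 is bound to the methylene carbon C9, C9 is bound to C7, and C7 carries a double bond to C5, which bears the ethyl ester group. That is an open chain of six atoms with C3 and C5 at its ends. At the saddle point the reacting atoms form a ring of six atoms, and the calculation has it as a boat, with the ester carbonyl group s-cis to the C7-C5 double bond.

Which bonds must form and break to reach the product? C3-C5 forms, and this new bond joins the two ends of the chain. O2-C9 breaks, and this is the middle bond of the chain. One bond forms and one breaks, both in the same step.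

What happens to the double bonds? C4-O2 rises to a double bond, so O2 becomes the carbonyl oxygen of a ketone, with the methyl group still on C4. C3-C4 drops to a single bond, and C3 becomes a methylene group between C4 and C5. C7-C5 drops to a single bond and C9-C7 rises to a double bond, so C7 and C9 become a vinyl group on C5.

What does C5 carry in the product? It bears a hydrogen, the ethyl ester group, the vinyl group and the C3 methylene group that leads to the ketone. These are four different groups, so C5 is a stereocentre as drawn.

How high is the pass over this saddle point?

No structure was relaxed in a solvent: each number there rests on single points at the gas-phase geometries and is set against the gas phase; energies are electronic, at B3LYP-D3(BJ)/def2-SVP, the barrier counted from the minimum at the reactant end of the path; 0.5 kcal/mol or less counts as about the same. This step has, in the calculation, a barrier of 28.4 kcal/mol in the gas phase. Acetonitrile lowers the barrier by 0.7 kcal/mol in the conductor-like model and lowers it by 0.4 kcal/mol in SMD: the second counts as about the same as in the gas phase. Toluene lowers the barrier by 0.4 kcal/mol in the conductor-like model and lowers it by 0.2 kcal/mol in SMD: both count as about the same as in the gas phase. Acetonitrile and toluene leave the barrier about where the other does, 0.3 kcal/mol apart, both in the conductor-like model.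

And the atoms of the ring at the saddle point? The charges are IAO charges. The labelled atoms are those of the chain as drawn, C3, C4, O2, C9, C7 and C5, and the bonds that change at them are C3-C5, O2-C9, C4-O2, C9-C7, C3-C4 and C7-C5. Signs aside, the labelled atoms bear 0.15 e more charge at the transition state than at the reactant end of the path. In every 100 steps computed alike whose labelled atoms bear over 0.10 e more charge, signs aside, at the transition state, acetonitrile in the conductor-like model lowers the barrier in 64, raises it in 16 and leaves it about the same in 20: this step belongs to the 64 with the lower barrier; in SMD acetonitrile leaves this step's barrier about the same.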